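Look at this drawing with fresh eyes, as you would with no computer at hand: `COC(=O)[C:6]#[N+:9][N-:3]C.CC(=O)OCC[C:8]#[CH:4]>>COC(=O)[c:6]1[n:9][n:3](C)[c:8](CCOC(C)=O)[cH:4]1`. As drawn, from left to right, this step is a 1,3-dipolar cycloaddition of a nitrile imine to an alkyne. Partner A is `C[N-:3][N+:9]#[C:6]C(=O)OC`, which bears N3, C6 and N9, and partner B is `[CH:4]#[C:8]CCOC(C)=O`, which bears C4 and C8.

What struck the forecaster at the start? The forecaster thought the ester on C6 made that carbon the more electrophilic and more reactive end of the dipole. It reasoned that the methyl group on N3 was a mild donor.

Now read the atoms off with me. C6 carries the methyl ester, N3 carries a methyl group, and N9 stands between them. In partner B, C4 is the bare terminal carbon of the triple bond, and C8 bears a two-carbon chain that ends in the acetate. The drawing needs two new bonds, C6-C4 and N3-C8. Count the ring atoms of the product: C6, N9, N3, C8 and C4, five in all.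

Which ends should meet, and at what range? The forecaster judged C4 to be the most exposed carbon of the alkyne. It reasoned that pairing C6 with C4 was the natural match. It also reasoned that the methylated nitrogen end would meet the substituted C8 at longer range. The forecaster expected the forming carbon-carbon distance to be clearly shorter than the forming nitrogen-carbon distance.

Where on the path should the saddle point lie? The forecaster reasoned that the product was a highly stabilised ring. It expected a strongly exothermic step and therefore an early transition state.

And how high should the pass be? The forecaster thought nitrile imines were quite reactive dipoles. It reasoned that the ester lowered the empty orbital of the dipole. It also thought the weakly donating alkyl alkyne would give no great help. The forecaster concluded with one figure for the barrier.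

Now open the calculation, and take the geometry of the saddle point. The optimised structure has C6-C4 measuring 2.22 Å at the transition state. The forecast of 2.20 Å for C6-C4 came out 0.02 Å too short, which counts as a hit. Turn to the nitrogen side, where the same structure has N3-C8 measuring 2.65 Å. The forecast of 2.55 Å for N3-C8 came out 0.10 Å too short, which counts as a hit. For scale, the path closes the ring with C6-C4 measuring 1.42 Å at the product end of the path and N3-C8 measuring 1.37 Å.

How far have the bonds come at the saddle point? You need a definition here: the bond orders are of Wiberg's kind, in the IAO basis and the charges are IAO charges, at B3LYP-D3(BJ)/def2-SVP. The two new bonds show a bond order of 0.24 for C6-C4 at the transition state and a bond order of 0.13 for N3-C8. Partner A contributes a bond order of 1.56 for N9-N3 and a bond order of 1.95 for C6-N9, and partner B contributes a bond order of 2.64 for C4-C8. C6-C4 has covered 19% of the way to its product bond order, and N3-C8 has covered 10% of the way to its product bond order. On average the two forming bonds stand at 14% of their change in bond order. The saddle point also carries a synchronicity of 0.72 at the transition state. Along the path N3-C8 lags behind C6-C4, and the path runs in one stage. As to the position of the saddle point on the path, the blind forecast that the transition state would be early holds: this is an early transition state.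

What about the energies? The level is PBE0-D3(BJ)/def2-TZVP//B3LYP-D3(BJ)/def2-SVP in the gas phase, the energies are given in electronic energy and a barrier is counted from the separated molecules, unless something else is named. Across the whole step, the calculation arrives at a -118.7 kcal/mol reaction energy at PBE0-D3(BJ)/def2-TZVP//B3LYP-D3(BJ)/def2-SVP in the gas phase, in electronic energy, between the separate, relaxed molecules of the two sides. And the pass itself? Keeping the structures of the saddle point and of the minima on both sides as B3LYP-D3(BJ)/def2-SVP gave them, the barrier in electronic energy above the separated molecules in the gas phase is 8.9 kcal/mol at B3LYP/6-31G(d), 8.8 kcal/mol at M06-2X/def2-TZVP, 8.9 kcal/mol at ωB97X-D/def2-TZVP and 4.9 kcal/mol at PBE0-D3(BJ)/def2-TZVP. The blind forecast of 12.0 kcal/mol for the barrier in electronic energy above the separated molecules at PBE0-D3(BJ)/def2-TZVP//B3LYP-D3(BJ)/def2-SVP in the gas phase came out 7.1 kcal/mol too high.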